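Read the drawn reaction group by group: `[CH:2](/C1=CCCC=C1)=[CH:1]\C(C1CCC=CC=1)=O.[CH:6]1=[CH:5]C[CH:9]=[CH:4]1.c1ccc(cc1)Nc1c(=O)c(c1Nc1ccccc1)=O>>C1C(C([C@H:1]2[C@H:9]3[CH:4]=[CH:6][C@@H:5]([C@@H:2]2C2=CCCC=C2)C3)=O)=CC=CC1.N(c1ccccc1)c1c(=O)c(c1Nc1ccccc1)=O`. C1 carries a carbonyl group, and the carbonyl carbon bears a six-membered ring with two double bonds. C2 carries a second six-membered ring with two double bonds. In the cyclopentadiene, C5 and C9 are the ring carbons joined to the methylene group, and C6 and C4 lie between them. The diphenylsquaramide, a four-membered ring with two carbonyl groups and two phenylamino groups, stands unchanged on both sides of the arrow.

Which bonds have to form, and which have to change? This is a Diels-Alder reaction of an unsaturated carbonyl compound with a squaramide beside it. Comparing the two sides, C2-C5 and C1-C9 form. C1-C2, C5-C6 and C4-C9 each drop to a single bond, and C6-C4 turns into a double bond. The two rings on the substrate reappear unchanged in the product, and the methylene group bridges C5 and C9 there. Behind both geometries and energies stands OrbMol v2, a neural network potential. The potential was trained to match ωB97M-V with def2-TZVPD. Energies and geometries both carry a correction from a small network taught on like steps at the potential's target DFT level.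

C2 bears a ring and C1 the carbonyl group, so the two alkene carbons differ. Do the new bonds have the same length at the saddle point, and if they differ, which is the shorter one? C1-C9 at the saddle point, 2.42 Å, is longer than C2-C5, 2.06 Å. For comparison, the calculation places C2-C5 at 1.57 Å at the end of the path and C1-C9 at 1.57 Å at the product end.

GFN2-xTB gave the bond orders, of Wiberg's kind. On that measure, how far has each bond changed at the transition state? The new bonds appear as C2-C5 with a bond order of 0.39 in the transition state and C1-C9 with a bond order of 0.20. The alkene of the substrate shows C1-C2 with a bond order of 1.40. The cyclopentadiene shows C5-C6 with a bond order of 1.42, C6-C4 with a bond order of 1.38 and C4-C9 with a bond order of 1.53.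

What does this step cost in energy? The zero is the reactant-side minimum, with gas-phase electronic energy; at the start of the path the molecules lie together as one complex. This step has a barrier that comes to 16.0 kcal/mol. Just one starting conformer and arrangement of the partners was followed.

Where does the step end? The balance comes to an energy change of -21.0 kcal/mol, from start to end of the path, with the products together as one complex. A hydrogen bond that is not drawn joins a hydrogen on nitrogen of the diphenylsquaramide to a carbonyl oxygen (two bonds from C1) at all three points. The carbonyl group on the alkene lies under the diene (endo), and the other approach is not told here.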